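`Clc1ccccc1C(c1ccccc1Cl)[S@H+:9][SiH2-:3]>>Clc1ccccc1C(c1ccccc1Cl)[S:9][SiH3:3]`

`CCC(CC)[S@@H+:9][SiH2-:3]>>CCC(CC)[S:9][SiH3:3]`

The two reactions drawn here belong to one class: read from left to right, each is a shift of a hydrogen from sulfur to silicon in the Lewis adduct of a silylene with a single thiol molecule, the second half of the insertion into the S-H bond, computed in the gas phase.

The 2-chlorophenyl member and the ethyl member share the same working end: the sulfur S9, the silicon Si3 and the hydrogen H9. In each starting molecule, S9 has three neighbours, namely Si3, H9 and one carbon, and it carries a formal positive charge. Si3 is bonded to S9 and to two hydrogens of its own, and it carries a formal negative charge. H9 is the thiol hydrogen, still sitting on S9. In both reactions the S9-H9 bond breaks and the Si3-H9 bond forms, which puts H9 on the neighbouring silicon. The link between S9 and Si3 is drawn on both sides of the arrow, and the carbon stays attached to S9.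

That carbon also carries one hydrogen in both members, and here the two part ways. In the 2-chlorophenyl member it bears two 2-chlorophenyl rings, each with its chlorine on the ring position next to the point of attachment. In the ethyl member it bears two ethyl groups. The changed groups stand on this carbon next to S9, an atom with no bond forming or breaking at it.

Each product is a neutral sulfide: S9 links that carbon to a silyl group, and Si3 carries three hydrogens, the former H9 among them.

All barriers here are electronic energies from one level, B3LYP-D3(BJ)/def2-SVP; at 1.0 kcal/mol or less a gap counts as too close to call; the geometries come from the gas phase for both media; for either member a barrier is the height above the reactant at its lowest located minimum.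

In the gas phase one finds a barrier of 14.5 kcal/mol for the 2-chlorophenyl member and of 16.3 kcal/mol for the ethyl member: the 2-chlorophenyl member has the lower barrier, by 1.8 kcal/mol.

In a conductor-like polarizable continuum model of toluene, the 2-chlorophenyl member has a barrier of 16.7 kcal/mol and the ethyl member one of 18.6 kcal/mol; the gap is 1.9 kcal/mol, and the lower barrier is the 2-chlorophenyl member's.

Going from the gas phase to the conductor-like model of toluene, the barrier of the 2-chlorophenyl member moves by +2.2 kcal/mol, that of the ethyl member by +2.3 kcal/mol; the gap, the ethyl member's barrier less the 2-chlorophenyl member's, goes from +1.8 kcal/mol to +1.9 kcal/mol: a move of 0.1 kcal/mol.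

Across 123 counted pairs of 117 reactions in this class, by size, the median move is 2.1 kcal/mol for a barrier and 0.2 kcal/mol for a gap, and eight gaps of ten move by 0.4 kcal/mol or less; taken over the 50 pairs whose gap is called in the gas phase: the same order in the conductor-like model of toluene in 43, the other order in none, too close to call in 7; this pair is among those counted.

As for a further pair of this class, the gap in the gas phase stands for the gap in the conductor-like model of toluene, give or take 0.4 kcal/mol in eight cases of ten; a single barrier is another matter: its median move, 2.1 kcal/mol, is at least twice the gap's, 0.2 kcal/mol; these numbers are on the change of medium alone, not on how true the continuum model is.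

This pair's gap moves by 0.1 kcal/mol, within the allowance of 0.4 kcal/mol; the order of the two holds, with the 2-chlorophenyl member the lower in the gas phase as in the conductor-like model of toluene.

How often such an estimate holds was counted on some computed cases of the class; for further cases it may hold less often.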